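Student: If a paper quotes a barrier for this rearrangement, how far does that number depend on the level it was obtained at?

Tutor: Let us start from the structures. The reactant is `C[N:5]([CH2:2][CH:4]=[CH2:7])[C:9](c1cccnc1)=[CH2:1]`. N5 carries a methyl group, the allyl chain that begins at C2, and the carbon C9. C9 in turn bears the pyridyl ring and the terminal methylene C1. The allyl chain runs from C2 through C4 to the terminal methylene C7. In the product `C/[N:5]=[C:9](/c1cccnc1)[CH2:1][CH2:7][CH:4]=[CH2:2]` the two methylene ends are joined: C1-C7 forms. N5-C2 breaks, which frees the allyl carbon from nitrogen. Around them the drawn double bonds change places. C9-N5 rises to a double bond and C1-C9 drops to a single bond. C2-C4 rises to a double bond and C4-C7 drops to a single bond. At the saddle point the reacting atoms form a ring of six atoms, in a boat shape.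

Two things are open. What does each of the other levels do to the barrier of this one step? And how high is the barrier at each of them? All geometries, the saddle point's and those of the minima on both sides, were optimised once; every other level is a single point on them. A convention is needed here: the level is B3LYP-D3(BJ)/def2-SVP in the gas phase and the energies are given in electronic energy, unless something else is named; a barrier is counted from the reactant at its lowest located minimum.

Now the shifts, starting with the level that keeps the same family name. For this saddle point, going from B3LYP-D3(BJ)/def2-SVP to B3LYP/6-31G(d)//B3LYP-D3(BJ)/def2-SVP, in electronic energy in the gas phase, raises the barrier, counted from the reactant at its lowest located minimum, by 1.7 kcal/mol. For the other named level, going from B3LYP-D3(BJ)/def2-SVP to PBE0-D3(BJ)/def2-TZVP//B3LYP-D3(BJ)/def2-SVP, in electronic energy in the gas phase, raises the barrier, counted from the reactant at its lowest located minimum, by 1.8 kcal/mol. The dispersion term has a figure of its own: at B3LYP-D3(BJ)/def2-SVP, in electronic energy, the D3(BJ) dispersion term lowers the barrier, counted from the reactant at its lowest located minimum, by 3.8 kcal/mol.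

With the shifts told, the barriers themselves can be set side by side: on the geometries optimised at B3LYP-D3(BJ)/def2-SVP, the saddle point's and those of the minima on both sides, the barrier in electronic energy above the reactant at its lowest located minimum in the gas phase comes to 39.5 kcal/mol at B3LYP-D3(BJ)/def2-SVP, 41.2 kcal/mol at B3LYP/6-31G(d), 43.3 kcal/mol at B3LYP/def2-SVP and 41.3 kcal/mol at PBE0-D3(BJ)/def2-TZVP.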